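What can be read off before any energy is known? The reaction as drawn for the methoxy member is `CO/[CH:9]=[CH:5]/[CH:7]=[CH:6]/C.FC[CH:1]=[O:4]>>CO[C@@H:9]1[CH:5]=[CH:7][C@H:6](C)[C@H:1](CF)[O:4]1`. The diene `C/[CH:6]=[CH:7]/[CH:5]=[CH:9]/OC` carries a methoxy group on C9 and a methyl group on C6, and the aldehyde `[O:4]=[CH:1]CF` carries a fluoromethyl group on C1. Two bonds form, C6-C1 and C9-O4, so a ring of six atoms closes. The second member has a chlorine atom on C9 in place of the methoxy group: `C/C=C/C=C/Cl`. Its aldehyde is the same. The one change therefore sits directly on an atom that gains a bond.

What should a group on that atom do? The forecaster reasoned that the aldehyde would be the electron-poor partner and the diene the electron-rich one. It reasoned that the barrier should come down as the diene became richer. The forecaster expected the methoxy group to be a strong donor that would raise the highest occupied orbital of the diene. It thought that the oxygen on C9 would also ease the bonding of O4 there. Chlorine was thought to be a much weaker donor that would leave the diene less nucleophilic. The forecaster expected the methoxy member to have the lower barrier and guessed a size for the gap.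

Energies are given in electronic energy at ωB97M-V/def2-TZVP//B3LYP-D3(BJ)/def2-SVP in the gas phase and a barrier is counted from the separated molecules, unless something else is named. The blind forecast that the methoxy member would have the lower barrier holds: the barrier in electronic energy above the separated molecules at ωB97M-V/def2-TZVP//B3LYP-D3(BJ)/def2-SVP in the gas phase for the methoxy member, 15.8 kcal/mol, is lower than that for the chloro member, 22.3 kcal/mol. As for the size of the gap, the blind forecast of 4.0 kcal/mol for the gap by which the methoxy member would lie below the other, both barriers taken in electronic energy above the separated molecules at ωB97M-V/def2-TZVP//B3LYP-D3(BJ)/def2-SVP in the gas phase, came out 2.5 kcal/mol too small. The barrier in electronic energy above the separated molecules at ωB97M-V/def2-TZVP//B3LYP-D3(BJ)/def2-SVP in the gas phase of the chloro member lies 6.5 kcal/mol above that of the methoxy member. Is that gap tied to one method? The barrier in electronic energy above the separated molecules at B3LYP-D3(BJ)/def2-SVP in the gas phase for the chloro member, 16.6 kcal/mol, is higher than that for the methoxy member, 10.2 kcal/mol.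

What differs at the two transition states? For what comes next, charges are IAO charges and bond orders are Wiberg bond orders in the IAO basis, at B3LYP-D3(BJ)/def2-SVP. The group sits on C9, and the bond that closes there is C9-O4. How far has that bond come in each member? The share of its change in bond order that C9-O4 has made at the transition state of the methoxy member, 26%, is smaller than that at the transition state of the chloro member, 32%. Which bond is further along within each member? At the transition state of the methoxy member, C9-O4 is less advanced than C6-C1, and C6-C1 is further along than C9-O4 at the transition state of the chloro member. And C6-C1, with its two atoms? The two members are about the same in the share of its change in bond order that C6-C1 has made, the charge on C6 and the charge on C1, all at the transition state.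

Where does the step end? The reaction energy in electronic energy between the separate, relaxed molecules of the two sides at ωB97M-V/def2-TZVP//B3LYP-D3(BJ)/def2-SVP in the gas phase for the methoxy member, -30.7 kcal/mol, and that for the chloro member, -30.1 kcal/mol, are about the same.

Then the charges at the two ends of C9-O4. The charge on C9 at the transition state of the methoxy member, 0.20 e, is more positive than that at the transition state of the chloro member, -0.02 e. At the oxygen end, the charge on O4 at the transition state of the methoxy member, -0.52 e, is more negative than that at the transition state of the chloro member, -0.46 e. Does the charge on O4 go along with the barrier here?

In this pair the lower barrier in electronic energy above the separated molecules at ωB97M-V/def2-TZVP//B3LYP-D3(BJ)/def2-SVP in the gas phase goes with the more negative charge on O4 at the transition state.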